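`Cl/[CH:9]=[CH:3]/[CH:1]=[CH2:4].CN(C)C(=O)[CH:2]=[CH2:5]`

Two new single bonds have to be made: C4-C2 forms and C9-C5 forms. The partners are the chlorodiene `Cl/[CH:9]=[CH:3]/[CH:1]=[CH2:4]` and the acrylamide `CN(C)C(=O)[CH:2]=[CH2:5]`. In the diene, C4 is the methylene end and C9 is the end that bears chlorine; in the amide, C2 bears the dimethylamide group and C5 is its methylene end. Within the same step C4-C1 drops to a single bond, C3-C9 drops to a single bond and C2-C5 drops to a single bond, while C1-C3 rises to a double bond. The outcome is the cyclohexene `CN(C)C(=O)[C@H:2]1[CH2:4][CH:1]=[CH:3][C@H:9](Cl)[CH2:5]1`, in which C2 and C9 have become stereocentres. The six reacting carbons close a ring of six atoms at the transition state, which is exo and has the diene s-cis.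

How high does this one saddle point stand above its starting materials? And how does the answer depend on the kind of energy in which it is quoted? A convention is needed before any value is given: barriers are counted from the separated molecules; unless something else is named they are given in electronic energy, in the gas phase, at ωB97M-V/def2-TZVP//B3LYP-D3(BJ)/def2-SVP. On this footing the calculation gives a barrier of 16.1 kcal/mol in electronic energy above the separated molecules at ωB97M-V/def2-TZVP//B3LYP-D3(BJ)/def2-SVP in the gas phase. This quantity refers to motionless nuclei. Vibrations enter next, and according to the calculation going from electronic energy to electronic energy with zero-point energy raises the barrier by 2.0 kcal/mol. The enthalpy of activation is the difference in heat content between the transition state and the starting materials, that is, the electronic energy difference with the zero-point, thermal and pressure-volume terms included. For this quantity the calculation gives a barrier of 17.1 kcal/mol in enthalpy above the separated molecules at ωB97M-V/def2-TZVP//B3LYP-D3(BJ)/def2-SVP in the gas phase.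

What does the passage to free energy do when two molecules become one transition state? The calculation finds that going from electronic energy to free energy (harmonic, 1 atm) raises the barrier by 15.8 kcal/mol. The standard state is a further choice, and with the other one the calculation gives a barrier of 29.9 kcal/mol in free energy (harmonic, 1 M) above the separated molecules at ωB97M-V/def2-TZVP//B3LYP-D3(BJ)/def2-SVP in the gas phase. The soft vibrations of the transition state can also be treated in another way. For that treatment the calculation gives a barrier of 30.4 kcal/mol in free energy (low modes after Grimme, 1 M) above the separated molecules at ωB97M-V/def2-TZVP//B3LYP-D3(BJ)/def2-SVP in the gas phase, and for the other standard state it gives a barrier of 32.3 kcal/mol in free energy (low modes after Grimme, 1 atm) above the separated molecules at ωB97M-V/def2-TZVP//B3LYP-D3(BJ)/def2-SVP in the gas phase.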